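In `[CH:2]#[N+:9][CH2-:4].C/[CH:7]=[N:6]/c1ccccc1>>C[C@H:7]1[CH:2]=[N:9][CH2:4][N:6]1c1ccccc1`, a phenyl group sits on N6 and a methyl group on C7, the two ends of the imine double bond, and C7 also carries one hydrogen. As drawn, from left to right, this step is a 1,3-dipolar cycloaddition of a nitrile ylide to an imine. The ylide `[CH:2]#[N+:9][CH2-:4]` is a chain of three heavy atoms: C2 carries one hydrogen and is triple-bonded to N9, which bears the formal positive charge, and N9 is singly bonded to C4, a methylene end with the formal negative charge. In the imine `C/[CH:7]=[N:6]/c1ccccc1`, C7 and N6 are the doubly bonded pair. Two bonds form: C2-C7 and C4-N6, each joining an end of the ylide to an end of that double bond. C7-N6 drops to a single bond. C2 and N9 are double-bonded to each other in the product `C[C@H:7]1[CH:2]=[N:9][CH2:4][N:6]1c1ccccc1`, a five-membered ring with no formal charges. C7 is a stereocentre in it, drawn as a single configuration. A barrier is counted from the separated molecules; the level is B3LYP-D3(BJ)/def2-SVP throughout, and the kind of energy is electronic; the structures are the gas-phase ones throughout, and a solvent model is laid on them in single-point calculations. This step has a barrier of 2.3 kcal/mol in the gas phase and one of 3.2 kcal/mol in a conductor-like polarizable continuum model of toluene; that makes a shift of +0.9 kcal/mol. Taking the 31 counted steps of the class together, eight of ten shifts lie from +0.4 kcal/mol to +1.6 kcal/mol, around a median of +0.9 kcal/mol; this step belongs to those counted and lies within that span. With a further step of the class in view, add 0.9 kcal/mol to its barrier in the gas phase to estimate the one in the conductor-like model of toluene, in most cases within 0.7 kcal/mol, the span's greatest distance from the median; the margin tells how well the one medium's barrier can stand in for the other's, nothing on the continuum model's accuracy; at 0.7 kcal/mol the margin is over half of the median's 0.9 kcal/mol: the rule says which way the barrier shifts rather than how far. For the step at hand, 2.3 kcal/mol plus 0.9 kcal/mol gives 3.2 kcal/mol, the very value computed in the conductor-like model of toluene, to the tenth; without the 0.9 kcal/mol of the rule the gap is 0.9 kcal/mol.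

How often such an estimate holds was counted on some computed cases of the class; for further cases it may hold less often.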